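Bonds to make and break, by label, in `C[c:2]1[n:8][cH:7][cH:11][n:6][n:10]1.COC(=O)[C:1](SC)=[CH2:5]>>COC(=O)[C@:1]1(SC)[C@@H:11]2[CH:7]=[N:8][C@@:2](C)([N:10]=[N:6]2)[CH2:5]1`: C2-C5 and C11-C1 are the two new ones, and no pair of bonded atoms comes apart outright. As drawn, from left to right, this step is a Diels-Alder reaction of an azine with an alkene or allene. Left side, two molecules. One is a methyl-bearing triazine, a six-membered ring with nitrogens at N6, N8 and N10 and carbons at C2, C7 and C11; N6 and N10 are the adjacent pair of nitrogens. The other is a methyl acrylate with a methylthio group on its inner alkene carbon, and its double bond is C5-C1. Right side, one bicyclic molecule, with two bridgehead carbons and three bridges between them. Substituents at the reacting atoms: the methyl group on C2, one hydrogen on C11, the methylthio group and the methyl ester group on C1, two hydrogens on C5, which makes C5 a methylene end. C5-C1 drops to a single bond. In the old ring, C2-N10, N6-C11, C2-N8 and C7-C11 each drop to a single bond, while N10-N6 rises to a double bond and N8-C7 rises to a double bond. Those two double bonds and C5-C1 are the three bridges, and C2 and C11 are the bridgeheads. The product as drawn has defined stereocentres at C1, C2 and C11. Each reaction energy is the difference between the separate, relaxed molecules of the two sides: what the product side has, less what the reactant side has; throughout this class two molecules become one; geometries, harmonic frequencies and energies are all computed at B3LYP-D3(BJ)/def2-SVP in the gas phase; each species counts as an ideal gas at 1 atm, 298.15 K. The correction of this step is +18.4 kcal/mol: its reaction energy is -12.0 kcal/mol in electronic energy and 6.4 kcal/mol in free energy. +15.8 kcal/mol is the entropy term by itself: two freely moving molecules have become one, which trades translation and rotation for vibration; beside the entropy term stands +2.6 kcal/mol of zero-point energy and thermal enthalpy. Taking every class together, over 22,021 computed steps in which two molecules become one, none larger than 28 non-hydrogen atoms, the middle one of the corrections is +18.1 kcal/mol; four in five stay between +16.1 kcal/mol and +19.7 kcal/mol; for a step whose class is not counted, that gives: electronic reaction energy plus 18.1 kcal/mol, margin 2.0 kcal/mol. The margin is too narrow for some kinds of joining, though, whose correction is only about 15 kcal/mol. Set apart as this class, 586 counted steps show a median correction of +18.7 kcal/mol, with +17.4 kcal/mol to +20.2 kcal/mol for four in five; the step told here stands inside that range. The finer rule puts the reaction energy in free energy of a further step of the class at its electronic reaction energy plus 18.7 kcal/mol, margin 1.5 kcal/mol (how far that range reaches from its median); the two margins come from how far the corrections scatter; the error of the level itself is in neither. This step by the coarser rule: 6.1 kcal/mol, against 6.4 kcal/mol from the calculation, a gap of 0.3 kcal/mol, inside that rule's margin of 2.0 kcal/mol. Worked with the class's median, -12.0 kcal/mol plus 18.7 kcal/mol comes to 6.7 kcal/mol, 0.3 kcal/mol from the computed 6.4 kcal/mol, inside the class's margin of 1.5 kcal/mol; on this step neither rule is the closer.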